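You have to make one bond and break one in `C[C:7](=O)[O:4]/[CH:8]=[CH:1]\[CH:9]=[N:2]\c1ccc(C#N)cc1>>C[C:7](=O)[N:2](c1ccc(C#N)cc1)/[CH:9]=[CH:1]\[CH:8]=[O:4]`: N2-C7 forms and O4-C7 breaks. As drawn, from left to right, this step is a 1,5-shift of an acyl group from oxygen to nitrogen.

What is the molecule on the left? It is the acetate ester of an enol. C7 is the carbonyl carbon of the acetyl group, and it carries a methyl group and its carbonyl oxygen. Through O4 it is bonded to C8. The chain then runs from C8 to C1 by a double bond, drawn cis with O4 and C9 on one side, from C1 to C9 by a single bond, and from C9 to N2 by a double bond. Each of C8, C1 and C9 bears one hydrogen. N2 is an imine nitrogen, and its other partner is a phenyl ring with a cyano group para to N2.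

And the molecule on the right? It is an amide that also contains an aldehyde group. N2 now has three carbon partners, all by single bonds: C7, C9 and the ring carbon. O4 has C8 as its one partner, and C8 is the aldehyde carbon.

What happens to the bonds between N2 and O4? C9-C1 rises to a double bond, and it is drawn cis with N2 and C8 on one side. C8-O4 rises to a double bond. N2-C9 drops to a single bond, and C1-C8 drops to a single bond.

The two levels differ in how the energy is computed, not in the structures: the geometries are those of B3LYP-D3(BJ)/def2-SVP; each reaction energy is taken between the reactant and the product, each at its lowest located minimum; the comparison is of electronic energies in the gas phase. From B3LYP-D3(BJ)/def2-SVP to ωB97M-V/def2-TZVP this step's reaction energy goes from -2.4 kcal/mol to -1.1 kcal/mol, a shift of +1.3 kcal/mol. For this class (156 counted steps), the same change of level shifts the reaction energy by +2.6 kcal/mol in the median, by +0.7 kcal/mol to +3.4 kcal/mol in eight of ten; this step is among those counted and lies inside that span. As to a further step of the class, the class's rule gives that step's reaction energy at ωB97M-V/def2-TZVP as the one at B3LYP-D3(BJ)/def2-SVP plus 2.6 kcal/mol; 1.9 kcal/mol is the margin (how far that span reaches from its median); the margin is on the shift between the two levels alone, not on how accurate either level is. Applied to this step, the rule turns -2.4 kcal/mol into 0.2 kcal/mol (plus 2.6 kcal/mol); the calculation at ωB97M-V/def2-TZVP has -1.1 kcal/mol; the two values lie 1.3 kcal/mol apart, inside the margin.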